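Every bond in this molecule is the same on both sides of the step, and start and end share one drawing: `Clc1c[cH:4][c:7]([N:5]([CH3:1])[C:3]([c:2]2ccccc2)=[O:6])cc1-c1nc2ncccc2o1`. You asked what it takes to turn this amide over. The moving part is C3-N5. The motion is a turn around the bond from carbon to nitrogen in an N-aryl amide. At one end of that axis, C3 carries O6 and the benzoyl ring through C2; at the other, N5 carries the methyl carbon C1 and an aryl ring through C7. That aryl ring holds a chlorine opposite C7 and, beside the chlorine, an oxazolopyridine group. OrbMol v2 (a neural network potential) supplied the energies and structures. Before those numbers arrived, a forecaster worked from the drawing and the motion alone, and the reasoning ran like this.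

The forecaster treated C3-N5 as the partial double bond of a tertiary amide and took the lost overlap between the nitrogen lone pair and the carbonyl as the main cost of turning. Three things seemed to bring that cost below the one for a simple amide: the benzoyl ring competed for the carbonyl, the aryl on N5 drew on the lone pair as well, and crowding in the flat amide was released on twisting. The forecaster judged the start the poorer form, with C7 beside O6, the electron-rich face of the aryl ring turned toward the oxygen lone pairs, and the methyl C1 pressed against the benzoyl ring. The end form, with the methyl by O6 and the two rings stacked at an angle, looked better, as it generally does in tertiary anilides, though the electron-withdrawing chlorine and oxazolopyridine group weakened that preference somewhat. With the start as the upper minimum, the forecaster took the forward barrier as the smaller of the two. At the saddle the lone pair had left the carbonyl, and C3-N5 was pictured as stretching.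

Here is what the calculation gave. The measure is gas-phase electronic energy, from the starting form. The path from the starting form crosses a 7.2 kcal/mol barrier. The path started from a single starting conformer. For the barrier the guess was 12.0 kcal/mol, 4.8 kcal/mol too high. The step ends 3.3 kcal/mol below its start, which leaves a barrier of 10.5 kcal/mol for the way back. The guess for end minus start, -2.0 kcal/mol, proved 1.3 kcal/mol too high.

Next comes the shape. In the form it leaves C7 stands on the side of O6, and in the form it reaches C1 does. At the transition state C7 and C1 straddle the carbonyl plane and lean toward O6. Just one of the two ways over the top was followed. The torsion angle O6-C3-N5-C1 reads 71° in the transition state, against about 150° in the form it leaves and about 10° in the form it reaches. The torsion O6-C3-N5-C7 goes from about -10° through -69° at the transition state to about -170°.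

Now follow the axis. C3-N5 runs from 1.39 Å in the form it leaves to 1.45 Å at the saddle and to 1.38 Å in the form it reaches. On the axis at the saddle point the forecaster named 1.43 Å, which is 0.02 Å too short. The sum of the three bond angles at N5 moves from 357° through about 345° at the saddle point to 360°.

Two neighbours join in. A turn about C3-C2 comes with the motion: C3-C2 runs from 1.50 Å in the form it leaves to 1.48 Å in the transition state and to 1.50 Å in the form it reaches. The group joined through N5-C7 turns as well: at the saddle point the tilt about N5-C7, counted from flat, comes to about 10°; it is about 25° in the form it leaves and about 45° in the form it reaches. Keep one thing in mind about all these numbers. The potential mimics ωB97M-V with def2-TZVPD.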